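What could the forecaster see, and what was hidden from it? It saw two reactants, `O[C:5](O)=[O:7]` and `C[NH:3][CH3:1]`, and one product, `C[NH:3][C:5](O)(O)[O:7][CH3:1]`. It was told which bonds change, at what level and in what medium the question was put. It saw no length, no bond order and no energy.

What do the drawings themselves say? N3-C5 forms and C1-O7 forms, while C1-N3 breaks. C5-O7, drawn double in the reactant, drops to a single bond in the product. The four reacting atoms N3, C5, O7 and C1 form a ring of four atoms at the transition state.

How did the forecaster reason from there? The forecaster pictured a methyl group handed from nitrogen to oxygen inside that small ring, where an attack from the rear would be impossible. It reasoned that the migrating carbon would be distorted and only weakly bound to both neighbours, and that this transfer should be the main cost of the step. The forecaster thought the two hydroxyl groups on the carbonyl carbon would help the addition of the amine hardly at all. A demanding barrier was therefore expected. The forecaster argued that the addition of nitrogen to the carbonyl carbon should run in front, since oxygen would need charge to take up the methyl group. It expected a well stretched bond between methyl carbon and nitrogen, and it expected the new carbon-nitrogen bond to be fairly advanced. The forecaster judged that the transition state would be central.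

What has to be known to test this? The geometry of the ring comes up at once, and the calculation gives 1.49 Å for N3-C5 and 2.10 Å for C1-O7 and 2.12 Å for C1-N3 at the transition state.

Lengths alone do not say how far a bond has changed, and for that a convention is needed: charges are IAO charges and bond orders are Wiberg bond orders in the IAO basis, at B3LYP-D3(BJ)/def2-SVP on the data set's geometries. With that convention the saddle point shows N3-C5 with a bond order of 0.87 at the transition state and C1-N3 with a bond order of 0.44. The other two ring bonds are C1-O7 with a bond order of 0.41 and C5-O7 with a bond order of 1.17. On how far each has come: N3-C5 stands at 87% of its change in bond order, and C1-N3 stands at 58% of its change in bond order. For the methyl acceptor, C1-O7 stands at 43% of its change in bond order. On the two forming bonds: N3-C5 is further along than C1-O7 at the transition state. Across the ring, the three forming and breaking bonds have made 63% of their change in bond order on average at the transition state.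

Where does the charge sit? The calculation puts a charge of -0.61 e on O7 and a charge of -0.20 e on C1.

How high is the saddle point? Before any energy its meaning must be fixed: unless something else is named, an energy here is an electronic energy at B3LYP-D3/TZVP in the gas phase, and a barrier is counted from the separate reactants, each as the data set optimised it on its own. Bond orders and charges are ours, at B3LYP-D3(BJ)/def2-SVP on the geometries of the RGD1 data set; the energies are that set's own, at B3LYP-D3/TZVP; the set assigned the saddle point to this reaction with a trained classifier, and it reports no path followed from it at a DFT level. The calculation gives a 60.6 kcal/mol barrier in electronic energy at B3LYP-D3/TZVP in the gas phase (above the separate reactants, each as the data set optimised it on its own). Between the two sides it gives a 0.3 kcal/mol reaction energy in electronic energy at B3LYP-D3/TZVP in the gas phase (between the molecules of the two sides, each as the data set optimised it on its own). For the way back it gives a reverse barrier of 60.2 kcal/mol in electronic energy at B3LYP-D3/TZVP in the gas phase (above the product as the data set optimised it on its own).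

Now the verdicts, item by item. On the barrier: the blind forecast of 55.0 kcal/mol for the barrier in electronic energy at B3LYP-D3/TZVP in the gas phase (above the separate reactants, each as the data set optimised it on its own) came out 5.6 kcal/mol too low. On the new bond to nitrogen: the blind forecast of 1.65 Å for N3-C5 at the transition state came out 0.16 Å too long. On the breaking bond: the forecast of 2.05 Å for C1-N3 came out 0.07 Å too short, which counts as a hit. On the position of the saddle point: the blind forecast that the transition state would be central does not hold: this is a late transition state.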